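`C[N:1]=[N+:9]=[N-:4].CC(C)/[CH:6]=[CH:7]\C`

The azide carries a methyl group on N1, the nitrogen at one end of its chain of three. N9 stands in the middle with a formal positive charge, and N4, at the other end, has no substituent and a formal negative charge. In the alkene, each of the two doubly bonded carbons carries one hydrogen and one group: C6 bears an isopropyl group, attached through the carbon that holds two methyl groups, and C7 bears a methyl group. The two ends of the alkene differ and the two ends of the azide differ, so the drawing has to say which nitrogen goes to which carbon.

As drawn, the two molecules join like this: `C[N:1]=[N+:9]=[N-:4].CC(C)/[CH:6]=[CH:7]\C>>CC(C)[C@H:6]1[N:4]=[N:9][N:1](C)[C@H:7]1C`.

As drawn, from left to right, this step is a 1,3-dipolar cycloaddition of an azide to an alkene.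

Two bonds form, N1-C7 and N4-C6, and a five-membered ring closes through N1, N9, N4, C6 and C7. In the drawing, N1-N9 drops to a single bond, and C7-C6 drops to a single bond. N9 and N4 are joined by a double bond on both sides of the drawing, and the ring carries no formal charge. N1 keeps its methyl group, and C6 and C7 keep their isopropyl and methyl groups respectively, each of these two carbons now drawn with a defined configuration.

The setting, unless another is named: electronic energy, B3LYP-D3(BJ)/def2-SVP, the gas phase, with a barrier measured from the complex of the two partners. Bond orders are Wiberg bond orders in the IAO basis.

Three things are open: where the transition state lies, how high it stands, and what kind of transition state it is. The atoms to watch are the two pairs that must bond. Take N1 with C7 and N4 with C6: once 26% of the stretch of the path in which the bonds change lies behind, the electronic energy at B3LYP-D3(BJ)/def2-SVP in the gas phase has come to 17.3 kcal/mol above the complex of the two partners; N1-C7 measures 2.35 Å (bond order 0.15), N4-C6 measures 2.35 Å (0.17).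

Where does the transition state lie? 43% of the stretch of the path in which the bonds change lies before the transition state.

How high does it stand? The path has a barrier of 19.9 kcal/mol in electronic energy above the complex of the two partners at B3LYP-D3(BJ)/def2-SVP in the gas phase. Beside it stands a barrier of 25.0 kcal/mol in electronic energy above the complex of the two partners at ωB97M-V/def2-TZVP//B3LYP-D3(BJ)/def2-SVP in the gas phase.

Is this transition state early or late? At the transition state the two forming bonds stand, on average, at 34% of their change in bond order; under 40% counts as early and over 60% as late, so it is early; the per cent of the stretch measures something else, the place on the way. The path runs in one stage.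

Now N1 with C7 and N4 with C6 again: once 74% of the stretch of the path in which the bonds change lies behind, the electronic energy at B3LYP-D3(BJ)/def2-SVP in the gas phase has come to 8.0 kcal/mol above the complex of the two partners; N1-C7 measures 1.87 Å (bond order 0.68), N4-C6 measures 1.81 Å (0.76).

The point at 74% of that stretch is not the path's end: its energy stands 32.4 kcal/mol above the minimum at the product end of the path. The step has a -24.4 kcal/mol reaction energy in electronic energy between the minima at the two ends of the path at B3LYP-D3(BJ)/def2-SVP in the gas phase.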